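I start from the drawing: `Clc1cccc(-c2ccccc2[C:4]2=[CH:6][C:7](=[O:3])[C:1](=[O:9])[O:10]2)c1>>Clc1cccc(-c2ccccc2[C:4]([CH:6]=[C:7]=[O:3])=[O:10])c1.[C-:1]#[O+:9]`. The forecaster pictured C1 departing with its oxygen O9. The step drawn here, read from left to right, is a loss of carbon monoxide from a furan-2,3-dione to an alpha-oxoketene.

Now I read the ring myself. The ring has five atoms. It holds C1, O10, C4, C6 and C7. C1 sits between O10 and C7 and carries O9 as a carbonyl oxygen. C7 carries O3 in the same way. C4 carries the aryl group and is double-bonded to C6. On the product side, O10-C1 breaks and C1-C7 breaks. That leaves C1 and O9 as carbon monoxide. O10-C4 rises to a double bond, C6-C4 drops to a single bond, C7-C6 rises to a double bond, and C1-O9 rises to a triple bond. The ketene end is C6, C7 and O3.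

I have no number yet. I follow the forecaster's reasoning next. The forecaster judged the bond between the two carbonyl carbons to be the weaker one. It reasoned that C1-C7 would be stretched far at the transition state. The forecaster expected O10-C1 to be stretched only moderately. It argued that the oxygen lone pairs would stabilise that bond until late. The forecaster pictured a central transition state from that. The forecaster expected this ring to lose carbon monoxide on gentle heating. The forecaster inferred its barrier from that heating.

Those are the guesses on my page. Now the calculation.

Energies come first. The level is ωB97M-V/def2-TZVP//B3LYP-D3(BJ)/def2-SVP in the gas phase and the energies are given in free energy (harmonic, 1 M), unless something else is named; a barrier is counted from the minimum at the reactant end of the path. I note a 4.0 kcal/mol reaction energy in free energy (harmonic, 1 M) between the minima at the two ends of the path at ωB97M-V/def2-TZVP//B3LYP-D3(BJ)/def2-SVP in the gas phase. For the climb itself, the calculation has a barrier of 23.7 kcal/mol in free energy (harmonic, 1 M) above the minimum at the reactant end of the path at ωB97M-V/def2-TZVP//B3LYP-D3(BJ)/def2-SVP in the gas phase. The blind forecast of 29.0 kcal/mol for the barrier in free energy (harmonic, 1 M) above the minimum at the reactant end of the path at ωB97M-V/def2-TZVP//B3LYP-D3(BJ)/def2-SVP in the gas phase came out 5.3 kcal/mol too high.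

Geometry next, starting at the ring oxygen. The optimised ring has an O10-C1 distance of 1.39 Å at the reactant end of the path. Next comes an O10-C1 distance of 2.07 Å at the transition state. The forecast of 1.80 Å for O10-C1 came out 0.27 Å too short.

Then the carbon-carbon bond. The starting ring shows a C1-C7 distance of 1.56 Å at the reactant end of the path. The saddle point brings a C1-C7 distance of 2.07 Å at the transition state. The forecast of 2.05 Å for C1-C7 came out 0.02 Å too short, which counts as a hit.

How far have the bonds come? By bond order is meant the Wiberg bond order in the IAO basis, by charge the IAO charge, at B3LYP-D3(BJ)/def2-SVP. I compare the breaking pair at the saddle point. The bond order of O10-C1 at the transition state, 0.25, is smaller than that of C1-C7, 0.36. Across the ring I read a bond order of 1.57 for O10-C4 at the transition state and a bond order of 1.44 for C7-C6. The leaving fragment shows a bond order of 2.39 for C1-O9. O10-C1 has covered 75% of the way to its product bond order. C1-C7 has covered 58% of the way to its product bond order. Along the path O10-C1 changes before C1-C7. Along the path the bonds change in one stage.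

Now the look of the saddle point as a whole. The two breaking bonds have made 67% of their change in bond order on average at the transition state. The blind forecast that the transition state would be central does not hold: this is a late transition state.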